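`C[C:3]#[N+:4][O-:5].CO[C:1]1=[CH:7]CCC1=O>>CO[C@@:1]12C(=O)CC[C@@H:7]1[O:5][N:4]=[C:3]2C`
`C[C:3]#[N+:4][O-:5].C[C:1]1=[CH:7]CCC1=O>>C[C:3]1=[N:4][O:5][C@@H:7]2CCC(=O)[C@:1]12C`

The pair shown is made of two reactions of a single class: each time, from left to right as drawn, a 1,3-dipolar cycloaddition of a nitrile oxide to an alkene.

The single change between the two structures is the group on C1: a methoxy group in the methoxy member, a methyl group in the methyl member. On the left-hand side of each reaction stand two separate molecules. One is the nitrile oxide, identical in both members, with C3 triple-bonded to N4, a positive charge on N4 and a negative charge on O5. The other is a five-membered carbon ring bearing a ketone, with a double bond between C1 and C7; C1 is the ring atom next to the ketone carbon. On the right-hand side stands one molecule, with no formal charges. It has two bonds that the left-hand side lacks: C3-C1 and O5-C7 form. These close a new five-membered ring of C1, C3, N4, O5 and C7, fused to the carbon ring along C1-C7. No bond is gone outright: C1-C7 drops to a single bond, and C3-N4 is a double bond on the right-hand side. The changed group is bonded directly to C1 on both sides, an atom whose bonds change. On the left-hand side it sits on one end of the double bond; on the right-hand side it sits on the carbon shared by the two rings, which also carries C3 and C7.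

A reaction energy is, for both members, the difference between the separate, relaxed molecules of the two sides, left-hand side subtracted from right-hand side; reaction energies are ranked with their signs, the more negative being the lower, and not ranked at 1.0 kcal/mol or less apart; the same structures, those optimised at B3LYP-D3(BJ)/def2-SVP, are used at both levels; the reaction energies compared are electronic ones, for the gas phase.

Taken at B3LYP/def2-SVP, the reaction energy is -25.8 kcal/mol in the methoxy member's case and -29.6 kcal/mol in the methyl member's: a difference of 3.8 kcal/mol, and the methyl member lies lower.

For the reaction energy at B3LYP-D3(BJ)/def2-SVP the calculation returns -34.2 kcal/mol for the methoxy member and -37.9 kcal/mol for the methyl member; the two differ by 3.7 kcal/mol, with the methyl member the lower.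

Subtracting the methoxy member's reaction energy from the methyl member's gives the energy of a formal exchange: the methyl member's reaction forwards, the methoxy member's backwards.

Putting B3LYP-D3(BJ)/def2-SVP in place of B3LYP/def2-SVP shifts the methoxy member's reaction energy by -8.4 kcal/mol and the methyl member's by -8.3 kcal/mol; with its sign, the difference is -3.8 kcal/mol before and -3.7 kcal/mol after the change, 0.1 kcal/mol apart.

For 935 counted pairs from 1,017 reactions of the class, 0.6 kcal/mol is the median size of a difference's change, 7.4 kcal/mol that of a reaction energy's shift; in eight pairs out of ten the change is 1.2 kcal/mol or less; a lower member is named at B3LYP/def2-SVP in 645 pairs; at B3LYP-D3(BJ)/def2-SVP that member stays lower in 575, gives way in 8, and the call is too close in 62; this pair was itself counted for the class.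

Given a further pair from this class, carry the difference at B3LYP/def2-SVP over unchanged; eight times out of ten the difference at B3LYP-D3(BJ)/def2-SVP lies within 1.2 kcal/mol of that; the ranking is kept in 575 of 645 ranked pairs; single reaction energies are shifted at least twice as much, 7.4 kcal/mol against 0.6 kcal/mol in the median; the counts compare one setting with the other and give no verdict on either level.

This pair: a change of 0.1 kcal/mol in the difference, within the 1.2 kcal/mol that covers eight pairs in ten; and the methyl member keeps the lower reaction energy from B3LYP/def2-SVP to B3LYP-D3(BJ)/def2-SVP.

How often such an estimate holds was counted on some computed cases of the class; for further cases it may hold less often.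

On the same geometries the more reliable ωB97M-V/def2-TZVP gives reaction energies of -41.2 kcal/mol for the methoxy member and -44.7 kcal/mol for the methyl member.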